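`C=[C:7](C(C)N)[CH2:2][C:8](=O)[NH2:3]`

Four atoms make up the ring in which the bonds change at the transition state: C7, C2, C8 and N3. They stand labelled in the reaction `C=[C:7](C(C)N)[CH2:2][C:8](=O)[NH2:3]>>C=[C:7](C(C)N)[NH2:3].O=[C:8]=[CH2:2]`.

What can be trusted from the drawing alone? In the reactant, C7 has three neighbours: the methylene end of its double bond, the carbon that bears the amine group and the methyl group, and C2. C2 is a methylene carbon that links C7 to C8. C8 is the carbonyl carbon of the amide group, and N3 is the nitrogen of that amide group. On the right of the arrow stand two molecules, `C=C(N)C(C)N` and `C=C=O`.

So much is certain from the structures: C7-N3 forms, C2-C7 breaks, C8-N3 breaks, and C2-C8 rises to a double bond. N3 thus moves from C8 to C7, and C2 leaves with C8 and its oxygen.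

A careful reader still has to ask what the drawing leaves open. Where on the path does the transition state lie? How high is it? Do the bonds change together or one after the other? Each answer needs a number, and each number needs its convention. Energies are given in electronic energy at B3LYP-D3(BJ)/def2-SVP in the gas phase, unless something else is named, and a barrier is counted from the minimum at the reactant end of the path. For the bonds, by bond order is meant the Wiberg bond order in the IAO basis.

On the climb the three bonds to watch are C7-N3, C2-C7 and C8-N3: 25% into the stretch of the path in which the bonds change, the electronic energy at B3LYP-D3(BJ)/def2-SVP in the gas phase stands at 87.1 kcal/mol above the minimum at the reactant end of the path; C7-N3 is 1.74 Å long (bond order 0.50), C2-C7 is 1.68 Å long (0.86), C8-N3 is 1.50 Å long (0.87).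

The next thing to establish is where the top of the climb lies. The transition state comes at 34% of the stretch of the path in which the bonds change. Is that an early or a late transition state, going by the bonds themselves? Judged by how far the bond changes have come, the transition state is central.

How high is this top? The calculation gives a barrier of 93.1 kcal/mol in electronic energy above the minimum at the reactant end of the path at B3LYP-D3(BJ)/def2-SVP in the gas phase. Beside it stands a barrier of 92.2 kcal/mol in electronic energy above the minimum at the reactant end of the path at ωB97M-V/def2-TZVP//B3LYP-D3(BJ)/def2-SVP in the gas phase.

A height alone says nothing about the ring, so the sceptic asks next how the new bond C7-N3 stands against the two old ones at the top. C7-N3 is further along than C2-C7 at the transition state, and C7-N3 is further along than C8-N3 at the transition state.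

Beyond the top, the two bonds to read are C2-C7 and C8-N3, with C7-N3 kept in view.

49% into the stretch of the path in which the bonds change, the electronic energy at B3LYP-D3(BJ)/def2-SVP in the gas phase stands at 84.1 kcal/mol above the minimum at the reactant end of the path; C7-N3 is 1.51 Å long (bond order 0.90), C2-C7 is 2.08 Å long (0.30), C8-N3 is 1.63 Å long (0.68). The point at 49% of that stretch is not the path's end: its energy stands 47.0 kcal/mol above the minimum at the product end of the path. The whole step comes with a reaction energy in electronic energy between the minima at the two ends of the path at B3LYP-D3(BJ)/def2-SVP in the gas phase that comes to 37.1 kcal/mol.

Do the bonds change together or one after the other? Along the path C7-N3 changes before C8-N3. How many stages does the path have? The path has a single stage. And where does each of the three bonds pass its midpoint? C7-N3 is half changed at 28% of the stretch of the path in which the bonds change; C2-C7 is half changed at 41% of that stretch; C8-N3 is half changed at 56% of that stretch.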